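`[Au+:4]<-1(<-[P](C(C)(C)C)(C(C)(C)C)c2ccccc2-c2ccccc2)<-[C:3](#[CH:1]1)CN[C:2](=[O:5])[C@H](CC(=C)C)CCC`

A: The organic partner is an amide with a terminal alkyne, held side-on on Au4 through C1 and C3: `[Au+:4]<-1(<-[P](C(C)(C)C)(C(C)(C)C)c2ccccc2-c2ccccc2)<-[C:3](#[CH:1]1)CN[C:2](=[O:5])[C@H](CC(=C)C)CCC>>[Au:4](/[CH:1]=[C:3]1\C[NH+]=[C:2]([O:5]1)[C@H](CC(C)=C)CCC)<-[P](c1ccccc1-c1ccccc1)(C(C)(C)C)C(C)(C)C`

B: What else sits on the metal?

A: In the starting complex Au4 holds a biphenylyl di-tert-butylphosphine. The organic part has a methylene between C3 and the amide nitrogen, and the stereocentre beside C2 carries a methallyl arm and a propyl chain.

B: What happens here is the closure of a five-membered ring by an amide oxygen on a gold-bound alkyne.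

A: In the drawing C3-O5 forms while Au4-C3 breaks. The end drawing keeps C1 on Au4 as a vinyl carbon, with C3, O5, C2, the nitrogen and the methylene in the new ring.

B: Behind the energies and structures stands the neural network potential OrbMol v2.

A: The whole is a singly charged cation, treated without a counterion.

B: The forecaster had the drawing, the kind of step, the method and a note on the starting form, but no number. The forecaster took C3, the internal alkyne carbon carrying the tether, as the natural site of attack, and O5 as the best nucleophile in the molecule. It judged that little strain had to be paid, as the usual amide geometry already placed O5 on the same side as the tether. It put most of the cost in the slip of Au4 toward C1 during attack anti to the metal, and in the bending of the alkyne. The side arm and the phosphine seemed to matter little for the barrier. With no medium around the cation, it still found the shift of charge onto a well-delocalised protonated oxazoline-type ring favourable, and it pictured a clearly downhill step over a moderate barrier. It reasoned that a downhill step pointed to an early saddle point, with the new bond to O5 still long and the bond from Au4 to C3 already stretched.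

A: How does the transition state look?

B: C3-O5 is 2.11 Å at the saddle and 1.47 Å in the second minimum. The forecast of 2.05 Å for C3-O5 at the saddle point came out 0.06 Å too short. At the saddle point Au4-C3 is 2.70 Å; it is 2.29 Å in the first minimum and 2.98 Å in the second minimum. The guess for Au4-C3 at the saddle, 2.60 Å, ended up 0.10 Å too short.

A: In the first minimum Au4-C1 is 2.23 Å, at the transition state 2.12 Å, in the second minimum 2.06 Å. The angle Au4-C1-C3 reads 104° in the transition structure, against 77° in the first minimum and 123° in the second minimum.

B: C1-C3 goes from 1.22 Å in the first minimum to 1.24 Å at the saddle and to 1.31 Å in the second minimum. O5-C2 stands at 1.23 Å at the saddle, against 1.21 Å in the first minimum and 1.29 Å in the second minimum.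

A: OrbMol v2 approximates ωB97M-V/def2-TZVPD, and a small network taught at that level on similar steps corrected the electronic energies.

B: What comes out for the energies?

A: The scale is gas-phase electronic energy, from the starting minimum, where nothing else is named. The step crosses a 5.0 kcal/mol barrier in electronic energy. A single starting conformer stands behind the barrier.

B: The guess of 11.0 kcal/mol for the barrier in electronic energy was 6.0 kcal/mol too high. Beside it stands an activation barrier of 5.4 kcal/mol in free energy (298 K, one atmosphere, low modes after Grimme).

A: The correction enters the electronic energy only, and the thermal terms are the potential's own.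

B: The second minimum sits 11.1 kcal/mol below the first in electronic energy. On end minus start in electronic energy the forecaster gave -14.0 kcal/mol, which is 2.9 kcal/mol too low.

A: The free energy of the step at 298 K comes to -9.5 kcal/mol. That leaves a return barrier of 16.1 kcal/mol in electronic energy.

B: Just this step of the cycle was computed.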